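What the forecaster could see were two drawn molecules and the list of bonds that change; what it could not see was any number from the calculation. Partner A is `[CH3:1]/[CH:9]=[CH:10]/[NH2:7]`, which bears C1, H7, N7, C9, C10 and H1, and partner B is `[H]/[N:4]=[CH:3]\C[CH:2]=[CH2:8]`, which bears C2, C3, N4 and C8. Partner A is a short chain: the nitrogen N7 sits on C10, the double bond C10-C9 comes next, and the methyl carbon C1 hangs on C9. Partner B has a carbon-nitrogen double bond, C3-N4, and a carbon-carbon double bond, C2-C8, with a methylene group between C3 and C2.

Three new bonds form in the same step: C3-C2, C8-H1 and N4-H7. Two bonds break: H1-C1 and H7-N7. Partner A thus hands over two hydrogens, one from its methyl group and one from its nitrogen. C10-N7 rises to a double bond and C9-C1 rises to a double bond, while C10-C9 drops to a single bond. On the other molecule, C3-N4 drops to a single bond and C2-C8 drops to a single bond. The second product, as drawn, holds a three-membered ring. C3-C2 is the bond that closes it.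

The forecaster reasoned that so many bonds changing in one step would demand a highly organized transition state. It expected the closing of the new ring to add to the cost. The forecaster thought that a cyclic flow of electrons through the two nitrogens should take some of that cost back. It guessed a figure for the barrier from these considerations. The forecaster judged the transfer of H1 from carbon to carbon to be the harder one, since the methyl hydrogen was thought to be only weakly activated. C8-H1 should still be rather long at the saddle point. The forecaster thought the transfer of H7 from nitrogen to nitrogen would be easier and more symmetric. H7-N7 should be stretched only modestly from its normal length. The forecaster reasoned that the oxidation of partner A would roughly offset the cost of the new ring. It concluded that the transition state should sit near the midpoint of the path.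

Now to the calculation, where energies are given in electronic energy at ωB97M-V/def2-TZVP//B3LYP-D3(BJ)/def2-SVP in the gas phase, unless something else is named, and a barrier is counted from the separated molecules. The path runs in one stage. The climb to the saddle point comes to a barrier of 39.8 kcal/mol in electronic energy above the separated molecules at B3LYP-D3(BJ)/def2-SVP in the gas phase. The same saddle point also comes out at a barrier of 58.4 kcal/mol in electronic energy above the separated molecules at ωB97M-V/def2-TZVP//B3LYP-D3(BJ)/def2-SVP in the gas phase. The blind forecast of 42.0 kcal/mol for the barrier in electronic energy above the separated molecules at ωB97M-V/def2-TZVP//B3LYP-D3(BJ)/def2-SVP in the gas phase was 16.4 kcal/mol too low.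

Where does that energy go? Next comes the price of bending each molecule into its saddle-point shape: the electronic distortion energy of partner A at B3LYP-D3(BJ)/def2-SVP in the gas phase, 90.4 kcal/mol, is larger than that of partner B, 21.8 kcal/mol. Against that stands an electronic interaction energy of -72.5 kcal/mol between the two distorted partners at the transition state at B3LYP-D3(BJ)/def2-SVP in the gas phase. On the orbital side, the gap from the HOMO of partner B to the LUMO of partner A at B3LYP-D3(BJ)/def2-SVP, 8.3 eV, is larger than the gap from the HOMO of partner A to the LUMO of partner B at B3LYP-D3(BJ)/def2-SVP, 4.7 eV.

Now the two hydrogens, beginning on carbon. The methyl hydrogen begins with an H1-C1 distance of 1.11 Å at the reactant end of the path and reaches an H1-C1 distance of 1.41 Å at the transition state. For the bond it makes to the alkene end, the calculation has a C8-H1 distance of 1.10 Å at the product end of the path and a C8-H1 distance of 1.34 Å at the transition state. The forecast of 1.45 Å for C8-H1 was 0.11 Å too long.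

On the nitrogen side, the receiving atom holds H7 with an N4-H7 distance of 1.09 Å. The bond it comes from runs from an H7-N7 distance of 1.02 Å at the reactant end of the path to an H7-N7 distance of 1.58 Å at the transition state. The forecast of 1.25 Å for H7-N7 was 0.33 Å too short. The guess that the transfer of H7 would be more symmetric than that of H1 did not hold.

Which bonds carry the motion at the saddle point? The structure has a single imaginary frequency of 1313i cm-1. H1-C1 makes up 50% of the stretching of the several forming and breaking bonds in the imaginary mode, and C8-H1 makes up 48% of the stretching of the several forming and breaking bonds in the imaginary mode.

By bond order is meant the Wiberg bond order in the IAO basis, by charge the IAO charge, at B3LYP-D3(BJ)/def2-SVP. Partner A has given up 0.09 e of charge at the transition state, and partner B has taken up 0.09 e of charge at the transition state. On the nitrogen side, H7-N7 has made 78% of its change in bond order at the transition state, and N4-H7 has made 76% of its change in bond order. Along the path H7-N7 and N4-H7 change together. On the carbon side, H1-C1 has made 55% of its change in bond order at the transition state, and C8-H1 has made 52% of its change in bond order. The ring bond stands at a C3-C2 distance of 2.18 Å, against a C3-C2 distance of 1.50 Å at the product end of the path. C3-C2 has made 30% of its change in bond order at the transition state, and along the path H7-N7 changes before C3-C2. The several forming and breaking bonds have made 58% of their change in bond order on average at the transition state. The blind forecast that the transition state would be central holds: this is a central transition state.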